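The bonds at stake can be read off the reaction as drawn, `C/[N+:1]([O-:4])=[CH:8]/c1ccc(F)cc1.FC(F)[C:7]#[CH:5]>>C[N:1]1[O:4][CH:5]=[C:7](C(F)F)[C@H:8]1c1ccc(F)cc1`. Two new bonds form, C8-C7 and O4-C5, and no bond is drawn as breaking. C8-N1 drops to a single bond, and C7-C5, a triple bond on the left, stands as a double bond on the right. C8 carries the fluorophenyl ring and is bound to N1, which bears the methyl group and O4. C7 carries the difluoromethyl group, and C5 is the terminal alkyne carbon with its hydrogen. Joining C8 to C7 and O4 to C5 closes N1, O4, C5, C7 and C8 into the ring of the product, which has five atoms. As drawn, from left to right, this step is a 1,3-dipolar cycloaddition of a nitrone to an alkyne.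

At the saddle point of this step the reacting atoms form a ring of five atoms. That structure was located at B3LYP-D3(BJ)/def2-SVP in the gas phase, and the minima on both sides were optimised at that level too. Every other level in this account is a single point on those geometries. How high is the barrier at the level of the optimisation? What do the single points give on the same set of geometries? And how far does each stand from the first figure?

To begin with the energies, unless something else is named, barriers are counted from the separated molecules and given in electronic energy, in the gas phase, at B3LYP-D3(BJ)/def2-SVP. The step has a barrier of 5.8 kcal/mol at B3LYP-D3(BJ)/def2-SVP in the gas phase, in electronic energy, above the separated molecules. The first single point yields a barrier of 11.6 kcal/mol at B3LYP-D3(BJ)/def2-TZVP//B3LYP-D3(BJ)/def2-SVP in the gas phase, in electronic energy, above the separated molecules. The second single point brings a barrier of 10.4 kcal/mol at ωB97M-V/def2-TZVP//B3LYP-D3(BJ)/def2-SVP in the gas phase, in electronic energy, above the separated molecules.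

The two ends of the step can be taken through the same levels. The step comes with a -50.8 kcal/mol reaction energy at B3LYP-D3(BJ)/def2-SVP in the gas phase, in electronic energy, between the separate, relaxed molecules of the two sides. The first single point yields a -42.5 kcal/mol reaction energy at B3LYP-D3(BJ)/def2-TZVP//B3LYP-D3(BJ)/def2-SVP in the gas phase, in electronic energy, between the separate, relaxed molecules of the two sides. The second gives a -52.1 kcal/mol reaction energy at ωB97M-V/def2-TZVP//B3LYP-D3(BJ)/def2-SVP in the gas phase, in electronic energy, between the separate, relaxed molecules of the two sides.

The barrier can now be set against the level of the optimisation, in the same order. Going from B3LYP-D3(BJ)/def2-SVP to B3LYP-D3(BJ)/def2-TZVP//B3LYP-D3(BJ)/def2-SVP, in electronic energy in the gas phase, raises the barrier, counted from the separated molecules, by 5.8 kcal/mol. For the second single point, going from B3LYP-D3(BJ)/def2-SVP to ωB97M-V/def2-TZVP//B3LYP-D3(BJ)/def2-SVP, in electronic energy in the gas phase, raises the barrier, counted from the separated molecules, by 4.6 kcal/mol.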